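How high is the barrier for the step drawn here, in a palladium complex that holds an aryl borate on its metal? The start and the end of the step are these: `[Pd+:2](<-[P:6](C(C)(C)C)(C(C)(C)C)C(C)(C)C)(<-[OH:1][B-:4](O)([c:3]1ccc(cc1)F)O)[c:5]1c(-c2nc(c3ccccc3n2)NCC(C)C)[nH]c2ccccc12>>[Pd:2](<-[P:6](C(C)(C)C)(C(C)(C)C)C(C)(C)C)([c:3]1ccc(F)cc1)([c:5]1c2ccccc2[nH]c1-c1nc2ccccc2c(NCC(C)C)n1)<-[OH:1][B:4](O)O` The step is an aryl transfer from boron to palladium (a transmetalation). The drawing places a positive charge on Pd2 and a negative charge on B4. Pd2 carries P6, the indole carbon C5 and the hydroxyl oxygen O1. The phosphine is tri-tert-butylphosphine, bound through P6. The indole ring bears, on the carbon beside C5, a quinazoline ring with an isobutylamino group. B4 carries O1, further hydroxyl groups and the para-fluorophenyl ring through C3. The drawing leaves it out, but C3 bridges B4 and Pd2 from the start. In the end structure Pd2 holds C3 as well as C5 and P6, while O1 still links the metal to a neutral boron with its hydroxyl groups. The bond Pd2-C3 is completed, and C3-B4 is lost. OrbMol v2 (a neural network potential) provided both energies and geometries.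

The forecaster read the start as a tight ion pair held inside a single molecule, with the ring of Pd2, O1, B4 and C3 already preorganised and little reorganisation needed. It took the tetrahedral, electron-rich boron to make C3-B4 a good nucleophile, with the fluorine weakening that donation only slightly. Palladium counted as electrophilic, though the site opposite P6, where the new aryl group ends up, seemed less attractive, and the forecaster therefore pictured the new bond from Pd2 to C3 staying fairly long at the saddle. It placed most of the cost in stretching C3-B4 and tilting the aryl ring, and settled on a modest barrier. For the whole step it weighed the loss of charge separation, a strong palladium-aryl bond and neutral trigonal boric acid held weakly through O1 against both aryl groups sharing the metal with the large phosphine and the poor donor that O1 had become. The balance came out moderately exothermic.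

Counting starts at the first minimum, with gas-phase electronic energy. The calculation gives a climb of 10.6 kcal/mol to the saddle point. The barrier is that of one initial conformer. For the barrier the forecast came to 11.0 kcal/mol, 0.4 kcal/mol too high. The whole step comes next. The end lies 1.7 kcal/mol below the start, and the reverse direction faces a return barrier of 12.3 kcal/mol. The guess for the end minus the start, -14.0 kcal/mol, ended up 12.3 kcal/mol too low. The potential approximates ωB97M-V in def2-TZVPD. The forming and breaking bonds follow, each with its forecast beside it. Pd2-C3 passes from 2.36 Å in the first minimum to 2.14 Å at the saddle point and to 2.02 Å in the second minimum. On the forming bond at the transition state the forecaster gave 2.22 Å, which is 0.08 Å too long. In the first minimum C3-B4 is 1.65 Å, at the saddle point 1.99 Å. The guess of 1.85 Å for the breaking bond at the saddle point proved 0.14 Å too short. The remaining atoms can be followed in the same way. At the transition state the four atoms on Pd2 pair off, C3 across from P6 and O1 across from C5. Pd2-C5 runs from 1.95 Å through 1.96 Å in the transition state to 1.96 Å. Pd2-P6 passes from 2.36 Å through 2.41 Å at the saddle to 2.50 Å. The boron centre can be followed through its oxygens. B4-O1 is 1.55 Å in the first minimum, 1.47 Å at the transition state and 1.40 Å in the second minimum. In the first minimum the total of the angles between the oxygens at B4 is 329°, at the saddle point 342°, in the second minimum 360°. This is one step of the cycle, from a complex taken as formed.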